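Begin with what our forecaster could see: the structures on both sides, the bonds that change, the level, the medium and the question. What could it not see? Any number from the calculation. You stand in the same place now, so look at the step as drawn: `[c:4]1([Cl:2])cc2c(nnn2CC2CC2)c(c1)Br.c1c[n-:3]nc1>>[Cl-:2].[n:3]1(nccc1)-[c:4]1cc(Br)c2c(n(nn2)CC2CC2)c1`. The substrate is a six-membered ring fused to a triazole ring, with a bromine on one ring carbon, Cl2 on C4, and a cyclopropylmethyl group on a triazole nitrogen. The pyrazolide is a five-membered ring with its negative charge drawn on N3. C4 carries Cl2 on the left and N3 on the right, so C4-N3 forms and Cl2-C4 breaks. In kind, the step is an attack of an anionic nucleophile on a halogen-bearing aromatic carbon.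

How high should you put the barrier? The forecaster reasoned that the fused triazole ring should share the negative charge pushed into the ring. It judged C4 only moderately activated all the same. The forecaster judged the pyrazolide a stabilized anion and only a moderate nucleophile. The forecaster argued that attraction between the two reactants would be partly lost at the saddle point. The forecaster expected the good chloride leaving group to hold that barrier back. And what about the lengths? The forecaster pictured C4-N3 clearly longer than a normal single bond between an aryl carbon and a nitrogen. The forecaster expected Cl2-C4 to be clearly stretched beyond its normal length.

Now turn to the calculation. The energies and structures were taken from OrbMol v2, a neural network potential. The zero is the partners' complex, in gas-phase electronic energy, where nothing else is named.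

How high is the climb? It comes out as a 14.9 kcal/mol barrier. The blind forecast of 23.0 kcal/mol for the barrier came out 8.1 kcal/mol too high. Next comes a reaction energy that comes to -36.2 kcal/mol from one end of the path to the other, the products staying together as one complex. The path was traced from a single initial conformer.

Now look inside the saddle point. GFN2-xTB yielded the Wiberg bond orders and the charges. How far have the two bonds changed? You read C4-N3 with a bond order of 0.39 in the transition structure beside Cl2-C4 with a bond order of 0.90. And where has the charge gone? The pyrazolide has given up charge at the saddle point, and the substrate has taken up charge at the saddle point.

That leaves the distances, one bond at a time. For the bond between the ring carbon and the pyrazolide, the calculation sets C4-N3 at 1.41 Å at the path's product end beside C4-N3 at 1.95 Å at the saddle. The forecast of 1.80 Å for C4-N3 was 0.15 Å too short. The bond to chlorine gives you Cl2-C4 at 1.74 Å at the reactant end of the path beside a Cl2-C4 distance of 1.79 Å at the transition state. The guess of 2.15 Å for Cl2-C4 proved 0.36 Å too long. The potential imitates ωB97M-V in def2-TZVPD. The energy of the saddle point was lowered by three tenths of a kcal/mol, a shift fitted to DFT on steps of this kind.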